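The question is how high the barrier of this step stands and how that number depends on what is counted. In `CS(=O)(=O)[C:3]([CH:9]=[CH2:4])=[CH2:1].O=C1OC(=O)[CH:5]=[CH:6]1>>CS(=O)(=O)[C:3]1=[CH:9][CH2:4][C@@H:6]2C(=O)OC(=O)[C@@H:5]2[CH2:1]1`, the methylsulfonyl group sits on C3, the inner diene carbon bonded to the methylene end C1 and to C9, and C9 carries the methylene end C4. C5 and C6 are the two alkene carbons of the five-membered anhydride ring, and a carbonyl group stands on each. C1-C5 and C4-C6 form and close a six-membered ring. C3-C1, C4-C9 and C6-C5 drop to single bonds, and C9-C3 rises to a double bond. The transition state is the exo one.

As drawn, from left to right, this step is a Diels-Alder reaction.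

The forecaster reasoned that the two carbonyl groups would make the double bond between C5 and C6 strongly electron-poor. It expected the methylsulfonyl group on C3 to weaken the donor-acceptor match by drawing electron density from the diene. The diene should also pay to reach its s-cis shape. The forecaster concluded that the barrier would stand above that of an unsubstituted diene with the same anhydride. The forecaster reasoned that trading two carbon-carbon pi bonds for two sigma bonds would make the step clearly exothermic. The lost conjugation of the diene should offset part of that.

The answer needs a convention first: unless something else is named, an energy here is an electronic energy at ωB97M-V/def2-TZVP on geometries from B3LYP-D3(BJ)/def2-SVP in the gas phase and a barrier is counted from the separated molecules. The bare electronic energy is the starting point, and the calculation gives a barrier of 12.9 kcal/mol at ωB97M-V/def2-TZVP//B3LYP-D3(BJ)/def2-SVP in the gas phase, in electronic energy, above the separated molecules. The blind forecast of 18.5 kcal/mol for the barrier in electronic energy above the separated molecules at ωB97M-V/def2-TZVP//B3LYP-D3(BJ)/def2-SVP in the gas phase was 5.6 kcal/mol too high.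

The next kind of energy gives a barrier of 14.3 kcal/mol at ωB97M-V/def2-TZVP//B3LYP-D3(BJ)/def2-SVP in the gas phase, in electronic energy with zero-point energy, above the separated molecules. Enthalpy brings a barrier of 13.8 kcal/mol at ωB97M-V/def2-TZVP//B3LYP-D3(BJ)/def2-SVP in the gas phase, in enthalpy, above the separated molecules. Free energy brings a barrier of 26.8 kcal/mol at ωB97M-V/def2-TZVP//B3LYP-D3(BJ)/def2-SVP in the gas phase, in free energy (harmonic, 1 atm), above the separated molecules. In the treatment of low modes after Grimme, each vibration's entropy lies between that of a harmonic oscillator and that of a free rotor, the softer vibrations lying closer to the rotor, while zero-point energy and enthalpy stay harmonic. That treatment yields a barrier of 27.8 kcal/mol at ωB97M-V/def2-TZVP//B3LYP-D3(BJ)/def2-SVP in the gas phase, in free energy (low modes after Grimme, 1 atm), above the separated molecules. The standard state comes next, and the harmonic route arrives at a barrier of 24.9 kcal/mol at ωB97M-V/def2-TZVP//B3LYP-D3(BJ)/def2-SVP in the gas phase, in free energy (harmonic, 1 M), above the separated molecules. The route after Grimme arrives at a barrier of 25.9 kcal/mol at ωB97M-V/def2-TZVP//B3LYP-D3(BJ)/def2-SVP in the gas phase, in free energy (low modes after Grimme, 1 M), above the separated molecules.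

The level of theory is the next variable, and on the geometries optimised at B3LYP-D3(BJ)/def2-SVP, the saddle point's and those of the minima on both sides, the barrier in electronic energy above the separated molecules in the gas phase comes to 6.1 kcal/mol at B3LYP-D3(BJ)/def2-SVP, 4.5 kcal/mol at PBE0-D3(BJ)/def2-SVP, 13.9 kcal/mol at ωB97X-D/def2-TZVP and 12.9 kcal/mol at ωB97M-V/def2-TZVP. Measured against the level of the geometries, in electronic energy in the gas phase, the change from B3LYP-D3(BJ)/def2-SVP to PBE0-D3(BJ)/def2-SVP//B3LYP-D3(BJ)/def2-SVP lowers the barrier, counted from the separated molecules, by 1.6 kcal/mol. In the same comparison, in electronic energy in the gas phase, the change from B3LYP-D3(BJ)/def2-SVP to ωB97X-D/def2-TZVP//B3LYP-D3(BJ)/def2-SVP raises the barrier, counted from the separated molecules, by 7.8 kcal/mol.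

Continuum solvent models come last, and going from the gas phase to a conductor-like polarizable continuum model of acetonitrile at B3LYP-D3(BJ)/def2-SVP, in electronic energy, moves the barrier, counted from the separated molecules, by 0.2 kcal/mol: the two values count as about the same. Next, going from the gas phase to the SMD (solvation model based on density) continuum model of acetonitrile at B3LYP-D3(BJ)/def2-SVP, in electronic energy, moves the barrier, counted from the separated molecules, by 0.8 kcal/mol: the two values count as about the same. Then, going from the gas phase to a conductor-like polarizable continuum model of toluene at B3LYP-D3(BJ)/def2-SVP, in electronic energy, moves the barrier, counted from the separated molecules, by 0.2 kcal/mol: the two values count as about the same. Finally, going from the gas phase to the SMD (solvation model based on density) continuum model of toluene at B3LYP-D3(BJ)/def2-SVP, in electronic energy, moves the barrier, counted from the separated molecules, by 0.1 kcal/mol: the two values count as about the same.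

The step ends with a -36.1 kcal/mol reaction energy at B3LYP-D3(BJ)/def2-SVP in the gas phase, in electronic energy, between the minima at the two ends of the path. The same step carries a -41.0 kcal/mol reaction energy at ωB97M-V/def2-TZVP//B3LYP-D3(BJ)/def2-SVP in the gas phase, in electronic energy, between the minima at the two ends of the path. The calculation also yields a -51.6 kcal/mol reaction energy at ωB97M-V/def2-TZVP//B3LYP-D3(BJ)/def2-SVP in the gas phase, in electronic energy, between the separate, relaxed molecules of the two sides. The blind forecast of -37.0 kcal/mol for the reaction energy in electronic energy between the separate, relaxed molecules of the two sides at ωB97M-V/def2-TZVP//B3LYP-D3(BJ)/def2-SVP in the gas phase was 14.6 kcal/mol too high.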